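Start with what sits on the reacting atoms in `CC(C)[N:3]=[N+:7]=[N-:8].c1coc(C[C:6]#[CH:4])n1>>CC(C)[n:3]1[n:7][n:8][cH:4][c:6]1Cc1ncco1`. On the azide, N3 carries the isopropyl group, N7 stands in the middle of the chain, and N8 is the open end. On the alkyne, C4 carries a hydrogen, and C6 carries a methylene group that links it to a five-membered ring holding one oxygen and one nitrogen. What must happen? N3-C6 forms and N8-C4 forms, and you can see that N3, N7, N8, C4 and C6 make up the new five-membered ring of the product, with the isopropyl group still on N3 and the methylene link still on C6.

As drawn, from left to right, this step is a 1,3-dipolar cycloaddition of an azide to an alkyne.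

At the saddle point, the reacting atoms form a ring of five atoms. That saddle point and the minima on both sides were optimised at B3LYP-D3(BJ)/def2-SVP. So you have two questions in front of you. How high is the barrier? And how far does that number differ from level to level?

From here on, energies are given in electronic energy at B3LYP-D3(BJ)/def2-SVP in the gas phase and a barrier is counted from the separated molecules, unless something else is named. On these structures the calculation finds a 10.3 kcal/mol barrier in electronic energy above the separated molecules at B3LYP-D3(BJ)/def2-SVP in the gas phase. What about the whole step, from left to right? It comes with a reaction energy that comes to -78.1 kcal/mol in electronic energy between the separate, relaxed molecules of the two sides at B3LYP-D3(BJ)/def2-SVP in the gas phase.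

Now keep the structures and take single points at three other levels. Begin with B3LYP/def2-SVP. For the saddle point you get an 18.8 kcal/mol barrier in electronic energy above the separated molecules at B3LYP/def2-SVP//B3LYP-D3(BJ)/def2-SVP in the gas phase. The two sides of the reaction stand at a reaction energy that comes to -69.6 kcal/mol in electronic energy between the separate, relaxed molecules of the two sides at B3LYP/def2-SVP//B3LYP-D3(BJ)/def2-SVP in the gas phase. And the shift? Here, in electronic energy in the gas phase, the change from B3LYP-D3(BJ)/def2-SVP to B3LYP/def2-SVP//B3LYP-D3(BJ)/def2-SVP raises the barrier, counted from the separated molecules, by 8.5 kcal/mol.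

Next comes PBE0-D3(BJ)/def2-SVP. Your barrier now reads as a 10.3 kcal/mol barrier in electronic energy above the separated molecules at PBE0-D3(BJ)/def2-SVP//B3LYP-D3(BJ)/def2-SVP in the gas phase. For the whole step you find a reaction energy that comes to -87.4 kcal/mol in electronic energy between the separate, relaxed molecules of the two sides at PBE0-D3(BJ)/def2-SVP//B3LYP-D3(BJ)/def2-SVP in the gas phase. What is the shift this time? Set against the starting level, in electronic energy in the gas phase, the change from B3LYP-D3(BJ)/def2-SVP to PBE0-D3(BJ)/def2-SVP//B3LYP-D3(BJ)/def2-SVP moves the barrier, counted from the separated molecules, by 0.0 kcal/mol: the two values count as about the same.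

One level remains, ωB97X-D/def2-SVP. The same saddle point now stands at a 14.0 kcal/mol barrier in electronic energy above the separated molecules at ωB97X-D/def2-SVP//B3LYP-D3(BJ)/def2-SVP in the gas phase. Left to right, the step comes with a reaction energy that comes to -85.5 kcal/mol in electronic energy between the separate, relaxed molecules of the two sides at ωB97X-D/def2-SVP//B3LYP-D3(BJ)/def2-SVP in the gas phase. And the shift for this last level? Here, in electronic energy in the gas phase, the change from B3LYP-D3(BJ)/def2-SVP to ωB97X-D/def2-SVP//B3LYP-D3(BJ)/def2-SVP raises the barrier, counted from the separated molecules, by 3.7 kcal/mol. Outside that comparison, ωB97M-V/def2-TZVP, which benchmarks usually find more accurate, gives this step a barrier of 17.1 kcal/mol and a reaction energy of -77.4 kcal/mol on the same geometries.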